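I start with what is drawn. The diene is `Cl/[CH:4]=[CH:6]/[CH:7]=[CH2:8]`. Its four carbons run in a row: C4, C6, C7, C8. Chlorine sits on C4. C8 is a bare methylene end, carrying two hydrogens and nothing else. The partner is the alkyne `N#C[C:5]#[CH:3]`. Its triple bond joins C3 and C5. The cyano group sits on C5. C3 carries one hydrogen.

So each partner has one marked end and one plain end. That is my fork. The two ends of the diene can meet the two ends of the alkyne in two ways.

I write the first way down: `Cl/[CH:4]=[CH:6]/[CH:7]=[CH2:8].N#C[C:5]#[CH:3]>>N#C[C:5]1=[CH:3][C@H:4](Cl)[CH:6]=[CH:7][CH2:8]1`. This is the meta path. Here C8-C5 forms and C4-C3 forms. The chlorine carbon joins the bare alkyne carbon, and C3 stands between C4 and C5 in the new ring.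

Now the second way: `Cl/[CH:4]=[CH:6]/[CH:7]=[CH2:8].N#C[C:5]#[CH:3]>>N#C[C:5]1=[CH:3][CH2:8][CH:7]=[CH:6][C@H:4]1Cl`. This is the ortho path. Here C8-C3 forms and C4-C5 forms. The chlorine carbon and the cyano carbon become neighbours.

Both products are rings of six carbons. On both paths C7-C6 rises to a double bond, while C8-C7 and C6-C4 drop to single bonds. The triple bond of the alkyne ends up as a ring double bond.

Which way should it go? Before any number, I set down what a forecaster reasoned from the structures. The forecaster reasoned that the cyano group would make the alkyne electron-poor. It thought that C3 would be the carbon most eager to accept electron density. The forecaster argued that the lone pairs of chlorine would push density to the far end of the diene, to C8. It judged that C8 would be the atom best able to begin bonding. The forecaster reasoned that C4 would be left with partial positive character, and that the chlorine lone pairs would stabilize it. It argued that the meta path would set the electron-rich end of the diene against the least electrophilic alkyne carbon. The forecaster expected that the ortho path would have the lower barrier.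

Unless something else is named, an energy here is an electronic energy at ωB97M-V/def2-TZVP on geometries from B3LYP-D3(BJ)/def2-SVP in the gas phase and a barrier is counted from the separated molecules. The blind forecast that the ortho path would have the lower barrier does not hold: the barrier in electronic energy above the separated molecules at ωB97M-V/def2-TZVP//B3LYP-D3(BJ)/def2-SVP in the gas phase on the meta path, 19.4 kcal/mol, and that on the ortho path, 20.4 kcal/mol, are about the same.

I take the gap on its own: the barrier in electronic energy above the separated molecules at ωB97M-V/def2-TZVP//B3LYP-D3(BJ)/def2-SVP in the gas phase of the ortho path and that of the meta path lie 1.0 kcal/mol apart, which counts as about the same. I commit to that reading. The meta path and the ortho path lie too close to name a winner.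

I leave the heights there and turn to the transition states. On each path the reacting atoms form a ring of six. By bond order is meant the Wiberg bond order in the IAO basis, at B3LYP-D3(BJ)/def2-SVP. As for position along the path, the transition state is early in both paths.

I follow the meta path now. C8-C5 stands at 23% of its change in bond order at the meta transition state, and C4-C3 stands at 33% of its change in bond order.

I read the ortho path the same way. C8-C3 stands at 39% of its change in bond order at the ortho transition state, and C4-C5 stands at 15% of its change in bond order. At the ortho transition state, C8-C3 is further along than C4-C5.

Now I set the two saddle points side by side. The mean share of their change in bond order that the two forming bonds have made at the meta transition state, 28%, and that at the ortho transition state, 27%, are about the same. Next I ask how evenly the two new bonds share the work. The synchronicity at the ortho transition state, 0.57, is smaller than that at the meta transition state, 0.82.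

That leaves the products. The reaction energy in electronic energy between the separate, relaxed molecules of the two sides at ωB97M-V/def2-TZVP//B3LYP-D3(BJ)/def2-SVP in the gas phase on the meta path, -67.2 kcal/mol, and that on the ortho path, -66.7 kcal/mol, are about the same.

A final check on the barriers: the barrier in electronic energy above the separated molecules at B3LYP-D3(BJ)/def2-SVP in the gas phase on the ortho path, 12.7 kcal/mol, is lower than that on the meta path, 13.9 kcal/mol.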